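In `C[N+:4](=[CH2:9])[N-:5]C(=O)c1ccccc1.OC[C:3]#[CH:6]>>C[N:4]1[CH2:9][CH:6]=[C:3](CO)[N:5]1C(=O)c1ccccc1`, a methyl group and a methylene group sit on the positively charged N4; the methylene carbon is C9, joined to N4 by a double bond. N4 is bonded to N5, which carries the negative formal charge and a benzoyl group, with the carbonyl carbon attached directly to N5 and a phenyl ring beyond the carbonyl. The second molecule is propargyl alcohol, a chain of three carbons with a triple bond between C3 and C6. C6 is the terminal carbon and bears one hydrogen, and C3 bears the hydroxymethyl group. C9-C6 forms between the methylene carbon and the terminal carbon of the triple bond, and N5-C3 forms between the negatively charged nitrogen and the substituted carbon of the triple bond. C9-N4 drops to a single bond, and C6-C3 drops to a double bond. The product has a new ring of five atoms, two nitrogens and three carbons. N4 and N5 are neutral in it. This reaction's class has a card (a summary in numbers, counted over reactions of one class), which rests on 42 reactions of our own computing; each is, as drawn, a 1,3-dipolar cycloaddition of an azomethine imine to an alkyne; these reactions all pair an azomethine imine with a terminal alkyne; the card takes, of each reaction, the path that bonds the substituted carbon of the alkyne to the nitrogen end of the dipole. Energies are electronic energies at ωB97M-V/def2-TZVP//B3LYP-D3(BJ)/def2-SVP in the gas phase; a barrier counts from the separated molecules. Half of the card's barriers lie under 9.9 kcal/mol, half over it; the middle eight tenths reach from 4.4 kcal/mol to 13.3 kcal/mol. Tried on its own members, each left out in turn, the median of the others misses the calculated barrier by 2.7 kcal/mol on the mean; 43% of these estimates lie within two kcal/mol. Without this reaction in the count the card's median, its estimate, is 10.0 kcal/mol. Computed, this reaction's barrier comes to 4.6 kcal/mol. Against the card's middle eight tenths this barrier lies inside the span. At 5.4 kcal/mol too high, the estimate's miss is larger than the card's mean error of 2.7 kcal/mol. At the saddle point, the card has C9-C6 between 2.05 Å and 2.28 Å in eight of ten reactions and estimates 2.15 Å; calculated: 2.02 Å; the card has N5-C3 between 2.39 Å and 2.62 Å in eight of ten reactions and estimates 2.50 Å; calculated: 2.58 Å.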